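Look first at what sits on the reacting atoms in `CO[C:4]([O:9][C@H:7](C(C)C)[CH:1]=[CH2:2])=[CH2:6]`. C4 carries a methoxy group, the methylene end C6 and the oxygen O9. O9 is tied to C7, and C7 bears an isopropyl group and the vinyl unit made of C1 and C2. Which bonds must change to reach `CO[C:4](=[O:9])[CH2:6][CH2:2]/[CH:1]=[CH:7]/C(C)C`? C6-C2 forms and O9-C7 breaks. C4-O9 rises to a double bond, and so does C7-C1. C6-C4 drops to a single bond, and C1-C2 does likewise. The reacting atoms close a ring of six atoms at the transition state, and its shape on this path is a boat.

What would you say about the energies with no computer at hand? The forecaster reasoned that the methoxy group on C4 should ease the climb compared with a plain rearrangement of this kind. It thought that the boat shape should cost extra over the chair, so its barrier was expected to lie above the chair value it had in mind. For the reaction energy the forecaster argued that a new carbon-carbon single bond and a strong carbonyl would replace a carbon-oxygen single bond and a carbon-carbon pi bond, so it expected a clear release of energy.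

Now you need a convention: what follows is electronic energy at ωB97M-V/def2-TZVP on geometries from B3LYP-D3(BJ)/def2-SVP in the gas phase wherever nothing else is named, with each barrier counted from the reactant at its lowest located minimum. For this saddle point the calculation finds a 26.6 kcal/mol barrier in electronic energy above the reactant at its lowest located minimum at ωB97M-V/def2-TZVP//B3LYP-D3(BJ)/def2-SVP in the gas phase. On the height of the climb, the blind forecast of 30.0 kcal/mol for the barrier in electronic energy above the reactant at its lowest located minimum at ωB97M-V/def2-TZVP//B3LYP-D3(BJ)/def2-SVP in the gas phase was 3.4 kcal/mol too high. The blind forecast of -20.0 kcal/mol for the reaction energy in electronic energy between the separate, relaxed molecules of the two sides at ωB97M-V/def2-TZVP//B3LYP-D3(BJ)/def2-SVP in the gas phase was 15.3 kcal/mol too high.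

How does the same saddle point read in other kinds of energy? Start with the vibrations: going from electronic energy to electronic energy with zero-point energy at B3LYP-D3(BJ)/def2-SVP in the gas phase lowers the barrier, counted from the reactant at its lowest located minimum, by 1.4 kcal/mol. The enthalpy of activation is the heat content of the saddle point minus that of the reactant, thermal terms included. Here going from electronic energy to enthalpy at B3LYP-D3(BJ)/def2-SVP in the gas phase lowers the barrier, counted from the reactant at its lowest located minimum, by 1.6 kcal/mol. Next, going from electronic energy to free energy (harmonic, 1 atm) at B3LYP-D3(BJ)/def2-SVP in the gas phase moves the barrier, counted from the reactant at its lowest located minimum, by 0.5 kcal/mol, which counts as about the same. With the other treatment of the soft vibrations you get a 25.6 kcal/mol barrier in free energy (low modes after Grimme, 1 atm) above the reactant at its lowest located minimum at ωB97M-V/def2-TZVP//B3LYP-D3(BJ)/def2-SVP in the gas phase. And the standard state? It leaves you with a 25.6 kcal/mol barrier in free energy (low modes after Grimme, 1 M) above the reactant at its lowest located minimum at ωB97M-V/def2-TZVP//B3LYP-D3(BJ)/def2-SVP in the gas phase.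

From where do you count? There is a second starting point, and from it the computed value is a 24.9 kcal/mol barrier in electronic energy above the minimum at the reactant end of the path at ωB97M-V/def2-TZVP//B3LYP-D3(BJ)/def2-SVP in the gas phase.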